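The ethoxycarbonyl member: `CCOC(=O)/[CH:8]=[CH:6]/[O:1][CH2:5][C:3]#[CH:4]>>CCOC(=O)[C@H:8]([CH:4]=[C:3]=[CH2:5])[CH:6]=[O:1]`

The dimethoxymethyl member: `COC(OC)/[CH:8]=[CH:6]/[O:1][CH2:5][C:3]#[CH:4]>>COC(OC)[C@@H:8]([CH:4]=[C:3]=[CH2:5])[CH:6]=[O:1]`

Read from left to right, both reactions drawn here are of one class: each is a propargyl Claisen-type [3,3]-sigmatropic rearrangement to an allene.

Same in both: the core is a propargyl vinyl ether, with O1 bonded to the vinyl carbon C6 on one side and to the methylene carbon C5 on the other. C6 is double-bonded to C8. C5 is bonded to C3, and C3-C4 is the triple bond, with C4 as the terminal carbon. Reading along the chain gives six atoms, C8, C6, O1, C5, C3, C4, with C8 and C4 at its ends. The bond changes are shared too: C8-C4 forms and O1-C5 breaks. In the same step C6-O1 rises to a double bond, C8-C6 drops to a single bond, C5-C3 rises to a double bond and C3-C4 drops to a double bond. The one group that is changed sits directly on C8, an atom that gains a bond: the ethoxycarbonyl member carries an ethyl ester there, joined through its carbonyl carbon, and the dimethoxymethyl member carries an acetal carbon with two methoxy groups and one hydrogen. Each product holds an aldehyde and an allene: C6 and O1 make the formyl group, C4, C3 and C5 make the allene with a methylene end at C5, and C8 is a tetrahedral carbon holding hydrogen, the formyl group, the allene at C4 and the changed group.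

Either member's barrier starts from the reactant at its lowest located minimum; gaps of 1.0 kcal/mol or less are left uncalled; one set of geometries, from B3LYP-D3(BJ)/def2-SVP, serves both levels; the numbers compared are electronic energies in the gas phase.

The ethoxycarbonyl member's barrier stands at 32.6 kcal/mol and the dimethoxymethyl member's at 29.0 kcal/mol at B3LYP/def2-SVP; the gap is 3.6 kcal/mol, and the lower barrier is the dimethoxymethyl member's.

For the ethoxycarbonyl member the barrier at B3LYP-D3(BJ)/def2-SVP is 30.2 kcal/mol, for the dimethoxymethyl member it is 25.5 kcal/mol: the two lie 4.7 kcal/mol apart, and the dimethoxymethyl member has the lower barrier.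

Between B3LYP/def2-SVP and B3LYP-D3(BJ)/def2-SVP the two barriers move by -2.4 kcal/mol (the ethoxycarbonyl member) and -3.5 kcal/mol (the dimethoxymethyl member); with its sign, as the dimethoxymethyl member's barrier less the ethoxycarbonyl member's, the gap reads -3.6 kcal/mol and then -4.7 kcal/mol: a move of 1.1 kcal/mol.

Over 79 counted pairs, made of 54 reactions of this class, the sizes of the moves have these medians: 2.8 kcal/mol for a barrier, 0.6 kcal/mol for a gap; for eight of ten gaps the move is 0.9 kcal/mol or less; counted over the 65 pairs whose gap is called at B3LYP/def2-SVP: the same order at B3LYP-D3(BJ)/def2-SVP in 59, the other order in none, too close to call in 6; this pair is among those counted.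

For a further pair of this class, the gap at B3LYP-D3(BJ)/def2-SVP is usually found within 0.9 kcal/mol of the gap at B3LYP/def2-SVP; a single barrier is another matter: its median move, 2.8 kcal/mol, is at least twice the gap's, 0.6 kcal/mol; the 0.9 kcal/mol comes from the spread of the gaps' moves and says nothing of the error of either level.

This pair's own move of the gap, 1.1 kcal/mol, lies beyond the 0.9 kcal/mol that covers eight cases of ten; the order of the two holds, with the dimethoxymethyl member the lower at B3LYP/def2-SVP as at B3LYP-D3(BJ)/def2-SVP.

How often such an estimate holds was counted on some computed cases of the class; for further cases it may hold less often.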